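`c1nn2c(cnc2nc1C(O)(C)C)-c1cc[c:8]([F:5])[c:6](-[c:7]2[n:1]cnc[c:9]2[C:3]#N)[cH:2]1`

Start with the rings: a benzene ring and a pyrimidine ring are joined by the single bond C6-C7, and the benzene ring also holds a fused pair of nitrogen-containing rings, which in turn carry a tertiary alcohol group. `c1nn2c(cnc2nc1C(O)(C)C)-c1cc[c:8]([F:5])[c:6](-[c:7]2[n:1]cnc[c:9]2[C:3]#N)[cH:2]1` Your question was this: what does it cost to carry the pyrimidine ring round C6-C7, from the first minimum to the second? The moving part is that single bond, with everything else along for the ride. The step is a biaryl-type turn through the plane. Next to the axis, C8 bears a fluorine, C2 bears a hydrogen, C9 bears a cyano group and N1 is bare. In the flat form C8 lines up with N1, and C2 with C9. A second flat form, C8 beside C9, was left out. Hold those pairings in mind while the numbers arrive. A neural network potential named OrbMol v2 provided energies and coordinates.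

The forecaster looked only at the drawing and the motion. The forecaster judged that the fluorine pressing against the lone pair of N1 cost little in bulk, nitrogen being small, but that two electron-rich centres facing each other repelled. H2 pressed on the cyano carbon C3 seemed a moderate clash, as the thin linear group could splay outward and H2 might even gain a weak attraction to its pi cloud. Flattening recovered conjugation between the rings, and that offset part of the cost. The forecaster therefore settled on a minimum that was twisted but not perpendicular, an angle that eased both contacts and kept some overlap. Adding the two contact costs and subtracting the conjugation gain and the relief from in-plane bending gave a modest barrier, far beneath anything able to hold the rotation in place.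

Now to the calculation, which followed the whole turn from one minimum across to the other. The potential was built to copy ωB97M-V/def2-TZVPD. Begin with the angle between the rings. In the first minimum the twist about C6-C7 is about 45°, at the saddle point 1°, in the second minimum about 50°. The guess of 45° for the twist at the start met the computed value. For the passage itself, put a finger on each edge of the ring pair. The torsion C8-C6-C7-C9 is -179° at the transition state. On the edge where C8 faces N1, the closest contact at the saddle point is F5···N1 at 2.58 Å. Where C2 passes C9, H2···C3 closes to 2.17 Å at the transition state. Then check the linkage. C6-C7 is 1.48 Å in the first minimum, 1.49 Å at the saddle point and 1.48 Å in the second minimum. In the first minimum the angle C2-C6-C7 is 121°, at the transition state 122°, in the second minimum 121°. That leaves the answer to your question. Gas-phase electronic energy is meant, measured from the starting minimum. The end lies at 0.9 kcal/mol against the start, which counts as level. The turn costs a barrier of 5.0 kcal/mol. The path was traced from one starting conformer. The guess for the barrier, 4.5 kcal/mol, came out 0.5 kcal/mol too low.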